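`O=c1o[cH:5][cH:9][cH:6][cH:1]1.C/[CH:2]=[CH:8]/C(F)(F)F>>C[C@@H:2]1[C@@H:5]2OC(=O)[C@@H:1]([CH:6]=[CH:9]2)[C@H:8]1C(F)(F)F` is the trifluoromethyl member, and `O=c1o[cH:5][cH:9][cH:6][cH:1]1.CS(=O)(=O)/[CH:8]=[CH:2]/C>>CS(=O)(=O)[C@H:8]1[C@@H:1]2C(=O)O[C@@H:5]([CH:9]=[CH:6]2)[C@@H:2]1C` is the methylsulfonyl member. One class holds both reactions shown: taken from left to right as drawn, either one is a Diels-Alder reaction of a 2-pyrone with an alkene.

Same in both: the left-hand side holds the pyrone, a ring that contains an oxygen atom and a carbonyl carbon. Going round from the ring oxygen, C5 comes next, then C9, C6 and C1, and C1 is bonded to the carbonyl carbon. Beside the pyrone stands an alkene with its double bond between C2 and C8, and C2 carries a methyl group. The right-hand side of each reaction is one bicyclic molecule. C1-C8 and C5-C2 are its new bonds, and the ring oxygen and carbonyl carbon now bridge C5 and C1. No pair of atoms loses its bond outright: C1-C6, C9-C5 and C8-C2 each drop to a single bond, and C6-C9 rises to a double bond.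

The one changed group is the substituent on C8: a trifluoromethyl group in the trifluoromethyl member, and a methylsulfonyl group, attached through sulfur, in the methylsulfonyl member. On the left-hand side it sits directly on the alkene carbon C8. On the right-hand side it sits on that same atom, now bonded to C1 and C2, directly on an atom whose bonds change.

Right-hand side less left-hand side, taken between the separate, relaxed molecules of the two sides: that is either member's reaction energy; the level B3LYP-D3(BJ)/def2-SVP and electronic energy are common to the four reaction energies; the structures of reactants and products were optimised once, in the gas phase, and both media use them; lower means further towards the negative; at 1.0 kcal/mol or less apart, two reaction energies are too close to call. Taken in the gas phase, the reaction energy is -27.2 kcal/mol in the trifluoromethyl member's case and -29.1 kcal/mol in the methylsulfonyl member's; the difference comes to 1.9 kcal/mol, and the lower value belongs to the methylsulfonyl member. In a conductor-like polarizable continuum model of acetonitrile, -25.9 kcal/mol is computed as the reaction energy of the trifluoromethyl member, -27.4 kcal/mol as that of the methylsulfonyl member; the two differ by 1.5 kcal/mol, with the methylsulfonyl member the lower. The difference, the methylsulfonyl member's reaction energy less the trifluoromethyl member's, is itself a reaction energy: that of a formal exchange, the methylsulfonyl member's reaction run forwards and the trifluoromethyl member's run backwards. From the gas phase to the conductor-like model of acetonitrile, +1.3 kcal/mol is the shift of the trifluoromethyl member's reaction energy and +1.7 kcal/mol that of the methylsulfonyl member's; the difference was -1.9 kcal/mol and becomes -1.5 kcal/mol: a change of 0.4 kcal/mol. For 178 pairs from 125 reactions of the class, a reaction energy shifts by 1.0 kcal/mol in the median, a difference by 0.4 kcal/mol (sizes only); eight in ten differences change by 0.8 kcal/mol at most; of 124 pairs with a lower member in the gas phase, that member is still the lower in the conductor-like model of acetonitrile in 115, the other one in none, and the call is too close in 9; this pair is part of that count. Given a further pair from this class, take the difference in the conductor-like model of acetonitrile to be its value in the gas phase: within 0.8 kcal/mol of that value eight times out of ten; in 115 of the 124 ranked pairs the lower member stays the same; the 0.4 kcal/mol of a difference compares with 1.0 kcal/mol for a reaction energy on its own: at least double; the 0.8 kcal/mol reflects how the differences scatter, not how accurate the continuum model is. The rule, applied to this pair, misses by 0.4 kcal/mol, within the 0.8 kcal/mol allowed; and the methylsulfonyl member keeps the lower reaction energy from the gas phase to the conductor-like model of acetonitrile.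

How often such an estimate holds was counted on some computed cases of the class; for further cases it may hold less often.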